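The bonds to be made and broken in this step are named by the atom labels of the reaction as drawn, `COc1ccc([CH:8]=[N+:7]=[N-:6])cc1.FC(F)(F)[C:2]#[CH:5]>>COc1ccc([C@@H:8]2[N:7]=[N:6][C:2](C(F)(F)F)=[CH:5]2)cc1`. As drawn, from left to right, this step is a 1,3-dipolar cycloaddition of a diazo compound to an alkyne. Two bonds are new on the product side, C8-C5 and N6-C2, and no pair of atoms bonded on the left is parted on the right. The diazo compound `COc1ccc([CH:8]=[N+:7]=[N-:6])cc1` has a benzene ring with a methoxy group para to C8. C8 bears that ring and one hydrogen and is double-bonded to N7, which is double-bonded to the terminal nitrogen N6; N7 carries a formal positive charge and N6 a formal negative charge. The alkyne `[CH:5]#[C:2]C(F)(F)F` has a triple bond between C5 and C2: C5 bears one hydrogen, and C2 bears a trifluoromethyl group. The new bond C8-C5 joins the diazo carbon to the hydrogen-bearing alkyne carbon, and the new bond N6-C2 joins the terminal nitrogen to the carbon with the trifluoromethyl group. The product `COc1ccc([C@H:8]2[CH:5]=[C:2](C(F)(F)F)[N:6]=[N:7]2)cc1` has a ring of five atoms, C8, N7, N6, C2 and C5, and carries no formal charges. C8-N7 drops to a single bond. C5-C2 is drawn as a double bond in the ring, and N7 and N6 are joined by a double bond. C8 has four different neighbours in the product, namely the benzene ring, one hydrogen, N7 and C5, and the drawing gives this centre one configuration. All energies are electronic energies in the gas phase; only the level of the energy changes: the geometries are those of B3LYP-D3(BJ)/def2-SVP; reaction energies are differences between the separate, relaxed molecules of the two sides. This step's reaction energy is -53.0 kcal/mol at M06-2X/def2-TZVP and -58.4 kcal/mol at ωB97M-V/def2-TZVP; that is a shift of -5.4 kcal/mol. Within the class, over 479 counted steps, the median shift is -5.3 kcal/mol, with eight of ten between -6.2 kcal/mol and -4.4 kcal/mol; among those counted, this step lies inside that span. As to a further step of the class, the estimate of the reaction energy at ωB97M-V/def2-TZVP is the value at M06-2X/def2-TZVP less 5.3 kcal/mol, usually to within 0.9 kcal/mol, as far as that span reaches from the median; the margin is on the shift between the two levels alone, not on how accurate either level is. Worked on this step, -53.0 kcal/mol less 5.3 kcal/mol makes -58.3 kcal/mol; the calculation at ωB97M-V/def2-TZVP has -58.4 kcal/mol, a gap of 0.1 kcal/mol, inside the margin.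

How often such an estimate holds was counted on some computed cases of the class; for further cases it may hold less often.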